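The bonds to be made and broken in this case are set by the reaction as drawn, `[CH:2]#[N+:6][CH2-:8].CO[C:4](C)=[CH2:1]>>CO[C@@:4]1(C)[CH2:8][N:6]=[CH:2][CH2:1]1`. Two bonds form, C2-C1 and C8-C4, and none breaks outright. In the same step C1-C4 drops to a single bond. One reactant, `[CH:2]#[N+:6][CH2-:8]`, is a chain of three heavy atoms: C2 carries one hydrogen and is triply bonded to N6, N6 bears the formal positive charge, and C8 is a methylene end with the formal negative charge. The other reactant, `CO[C:4](C)=[CH2:1]`, holds a carbon-carbon double bond between C1, a methylene end, and C4, which bears a methoxy group and a methyl group. The labels fix the pairing: C2 is joined to the unsubstituted carbon C1, and C8 is joined to the substituted carbon C4. The three atoms of the one reactant are thereby linked to the two of the other, so the product `CO[C@@:4]1(C)[CH2:8][N:6]=[CH:2][CH2:1]1` is a ring of five atoms, running C4, C8, N6, C2, C1 and back to C4. In that ring C2 and N6 share a double bond where the reactant has a triple one, and the formal charges on N6 and C8 are gone. N6-C8 is drawn as a single bond on both sides of the arrow. C4 ends as a ring carbon with four different neighbours: C1, C8, the methoxy oxygen and the methyl carbon. The methoxy and methyl groups keep their bonds to C4 on both sides of the arrow, and the product is drawn with one configuration at that centre. What the drawings leave open is the height of the barrier to this step.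

Each number in a solvent rests on single points at the gas-phase geometries, in electronic energy at B3LYP-D3(BJ)/def2-SVP, and is set against the gas phase; the barrier is counted from the complex of the two partners; up to 0.5 kcal/mol counts as about the same. The calculation finds a barrier of 17.8 kcal/mol in the gas phase. Acetonitrile raises the barrier by 1.4 kcal/mol in the conductor-like model and raises it by 1.7 kcal/mol in SMD. Toluene raises the barrier by 0.8 kcal/mol in the conductor-like model and raises it by 0.7 kcal/mol in SMD. Of the two solvents in the conductor-like model, acetonitrile gives the higher barrier, by 0.6 kcal/mol. By charge is meant the IAO charge. The labelled atoms are C2, N6 and C8 of the three-atom chain and C1 and C4 of the carbon-carbon double bond, where C2-C1 and C8-C4 form and C1-C4 drops to a single bond. Signs aside, the labelled atoms bear 0.22 e less charge at the transition state than at the reactant end of the path. Take 100 steps computed alike whose labelled atoms bear over 0.10 e less charge, signs aside, at the transition state: acetonitrile in the conductor-like model lowers the barrier in 31 of them, leaves it about the same in 36 and raises it in 33; this step is among the 33 with the higher barrier; in SMD acetonitrile raises this step's barrier.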